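`C[c:5]1[o:7][c:3](=O)[nH][c:1]1C`

Both members start from a five-membered ring in which C1 and C5 are neighbours, O7 links C5 to C3, and a ring nitrogen that carries a hydrogen links C3 back to C1. C3 bears a carbonyl oxygen outside the ring and C5 bears a methyl group. The whole step for the methyl member is `C[c:5]1[o:7][c:3](=O)[nH][c:1]1C>>C[C:5](=[O:7])[C:1]1(C)N[C:3]1=O`.

What has to happen can be read from the drawings. C3-C1 forms and C3-O7 breaks. This leaves a three-membered ring of C1, C3 and the nitrogen, with an acetyl group built from C5 and O7 hanging on C1. The reacting atoms C1, C3, O7 and C5 make up a ring of four atoms at the transition state.

What is changed between the two? Only the group on C1, an atom that takes part in the new bond. One reactant, `Cc1[nH]c(=O)oc1C`, has a methyl group there. The other, `Cc1oc(=O)[nH]c1N`, has an amino group.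

What would one expect of this change? The forecaster reasoned that C1 would run short of electrons on the way, since it gives up its pi bond while the new bond is only partly made. It reasoned that a lone pair on the amino nitrogen could feed that atom, and that a methyl group should offer only weak donation. The forecaster argued that the carbon with two nitrogens in the product would gain some stabilisation as well. The forecaster expected the amino member to have the clearly lower barrier.

For the energies, barriers are counted from the minimum at the reactant end of the path; unless something else is named they are given in electronic energy, in the gas phase, at ωB97M-V/def2-TZVP//B3LYP-D3(BJ)/def2-SVP. On the order of the two members: the blind forecast that the amino member would have the lower barrier holds: the barrier in electronic energy above the minimum at the reactant end of the path at ωB97M-V/def2-TZVP//B3LYP-D3(BJ)/def2-SVP in the gas phase for the methyl member, 66.1 kcal/mol, is higher than that for the amino member, 63.5 kcal/mol. In the calculation, the barrier in electronic energy above the minimum at the reactant end of the path at ωB97M-V/def2-TZVP//B3LYP-D3(BJ)/def2-SVP in the gas phase of the amino member lies 2.6 kcal/mol below that of the methyl member. On the size of the gap: the blind forecast of 5.0 kcal/mol for the gap by which the amino member would lie below the other, both barriers taken in electronic energy above the minimum at the reactant end of the path at ωB97M-V/def2-TZVP//B3LYP-D3(BJ)/def2-SVP in the gas phase, came out 2.4 kcal/mol too large.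

How do the transition states look? For what comes next, charges are IAO charges and bond orders are Wiberg bond orders in the IAO basis, at B3LYP-D3(BJ)/def2-SVP. Among the two bonds at C3, at the transition state of the methyl member, C3-C1 is less advanced than C3-O7, and at the transition state of the amino member, C3-O7 is further along than C3-C1. As for its place on the path, the transition state is central in both members. Side by side, the two members are about the same in the share of its change in bond order that C3-C1 has made, the share of its change in bond order that C3-O7 has made, the charge on C3 and the charge on O7, all at the transition state.

What differs on the atom that carries the group? The calculation finds that the charge on C1 at the transition state of the amino member, -0.06 e, is more positive than that at the transition state of the methyl member, -0.12 e. Both charges are negative, so by this measure the forecaster's guess that C1 would run short of electrons is not borne out.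

Where does the step end? The calculation finds that the reaction energy in electronic energy between the minima at the two ends of the path at ωB97M-V/def2-TZVP//B3LYP-D3(BJ)/def2-SVP in the gas phase for the amino member, 37.8 kcal/mol, is lower than that for the methyl member, 40.5 kcal/mol.

The geometry's own level gives a barrier of 65.3 kcal/mol in electronic energy above the minimum at the reactant end of the path at B3LYP-D3(BJ)/def2-SVP in the gas phase for the methyl member. It also gives a barrier of 61.9 kcal/mol in electronic energy above the minimum at the reactant end of the path at B3LYP-D3(BJ)/def2-SVP in the gas phase for the amino member.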